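Trust the drawing first, and nothing else: `CC[C:6](C)=[N+:3]=[N-:5].CCOC(=O)C[C:7]#[CH:8]>>CCOC(=O)C[C:7]1=[CH:8][C@@:6](C)(CC)[N:3]=[N:5]1`. On the left, C6 carries a methyl group and an ethyl group and is doubly bonded to N3; N3 bears the formal positive charge, and the terminal N5 bears the formal negative one. In the second molecule, C8 is the alkyne end with its single hydrogen, while C7 carries a methylene group, and that methylene leads on to the carbonyl of an ethyl ester. The ester group thus reaches C7 through that methylene, and C8 has only its hydrogen as a substituent.

What must change can be read off as well. The molecule on the right holds a five-membered ring. Two bonds form: C6-C8 and N5-C7. C6 must reach C8 and N5 must reach C7, and each of those pairs starts out unbonded. C6-N3 drops to a single bond. C8-C7 is drawn triple on the left and double on the right. C6 ends up with four single bonds, to its methyl group, its ethyl group, C8 and N3.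

The step drawn here, read from left to right, is a 1,3-dipolar cycloaddition of a diazo compound to an alkyne.

A drawing shows where atoms end up, and there its evidence stops. Three things stay open: the place of the transition state on the path, its height, and the distances at that point. Terms come before numbers. Unless something else is named, an energy here is an electronic energy at B3LYP-D3(BJ)/def2-SVP in the gas phase and a barrier is counted from the complex of the two partners. Charges are IAO charges and bond orders are Wiberg bond orders in the IAO basis. The path has a single stage.

Where on that path does the transition state lie? 30% of the stretch of the path in which the bonds change lies before the transition state. How long are C6-C8 and N5-C7 at that point, and what are their bond orders? Once 30% of the stretch of the path in which the bonds change lies behind, the electronic energy at B3LYP-D3(BJ)/def2-SVP in the gas phase has come to 16.4 kcal/mol above the complex of the two partners; C6-C8 measures 2.24 Å (bond order 0.29), N5-C7 measures 2.39 Å (0.22).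

What does the climb cost, asked at two levels of theory? The calculation gives a barrier of 16.4 kcal/mol at B3LYP-D3(BJ)/def2-SVP in the gas phase, in electronic energy, above the complex of the two partners. Beside it stands a barrier of 16.9 kcal/mol at ωB97M-V/def2-TZVP//B3LYP-D3(BJ)/def2-SVP in the gas phase, in electronic energy, above the complex of the two partners.

Is that transition state early or late, and by what yardstick? Early or late is judged here by the bond orders: on average the two forming bonds have come 24% of their way at the transition state (early under 40%, late over 60%), which makes it early; the place on the way, in per cent of the stretch, is a second measure.

And what do C6-C8 and N5-C7 look like once the top of the path lies well behind? Once 75% of the stretch of the path in which the bonds change lies behind, the electronic energy at B3LYP-D3(BJ)/def2-SVP in the gas phase has come to 15.1 kcal/mol below the complex of the two partners; C6-C8 measures 1.69 Å (bond order 0.89), N5-C7 measures 1.89 Å (0.74).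

The path goes on beyond the point at 75% of that stretch: the energy there is still 34.6 kcal/mol above the minimum at the product end of the path. For the whole step the calculation finds a -49.7 kcal/mol reaction energy at B3LYP-D3(BJ)/def2-SVP in the gas phase, in electronic energy, between the minima at the two ends of the path.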